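`C[C:7](=[CH:9]/N)/[CH:8]=[C:5](\C)O`

The bonds to account for are C5-C7, C8-C9, C5-C8 and C7-C9 in the step `C[C:7](=[CH:9]/N)/[CH:8]=[C:5](\C)O>>C[C:7]12[CH:9](N)[CH:8]1[C:5]2(C)O`: what becomes of each, and what barrier does the step carry in two kinds of calculation? This step is classed by the bonds that change in it: two carbon-carbon bonds form and two carbon-carbon double bonds become single bonds; the other members are steps that start from one molecule, taken from a public data set and computed anew, that share this pattern. The class takes in which changing bonds share an atom and leaves out all else in a structure; in size the members go up to 9 non-hydrogen atoms. The reactant is an open-chain diene whose four carbons run C9, C7, C8, C5, with double bonds C7-C9 and C5-C8. C9 carries a hydrogen and an amino group, C7 a methyl group, C8 a hydrogen, and C5 a methyl group and a hydroxyl group. C5-C7 forms between the end carbon C5 and the inner carbon C7, and C8-C9 forms between the end carbon C9 and the inner carbon C8. C5-C8 drops to a single bond, and C7-C9 drops to a single bond. At the saddle point the reacting atoms form a ring of four atoms. The product is a bicyclobutane: two three-membered rings, one of C5, C7 and C8 and one of C7, C8 and C9, with C7 and C8 common to both. C5 and C9 are now saturated carbons, each bonded to C7 and to C8, and the molecule has no carbon-carbon double bond left. Counted from the minimum at the reactant end of the path: electronic energies, gas phase, geometries from B3LYP-D3(BJ)/def2-SVP throughout. From B3LYP-D3(BJ)/def2-SVP to ωB97M-V/def2-TZVP this step's barrier goes from 75.2 kcal/mol to 70.8 kcal/mol: by -4.4 kcal/mol. In its class, 53 steps computed alike, the same change comes to +0.1 kcal/mol in the median and to between -5.1 kcal/mol and +2.6 kcal/mol in eight of ten: this step lies inside that span. In the median the class hardly moves, by +0.1 kcal/mol: what matters is the allowance; the barrier at ωB97M-V/def2-TZVP of a next step computed alike is estimated by its barrier at B3LYP-D3(BJ)/def2-SVP with the class's median added, give or take 5.2 kcal/mol: the sum lay that near in eight of ten or more of the steps counted. With nothing added this step's barriers at B3LYP-D3(BJ)/def2-SVP and at ωB97M-V/def2-TZVP lie 4.4 kcal/mol apart; the class's median added gives a sum of 75.3 kcal/mol, 4.5 kcal/mol away: within the allowance; here the barrier at B3LYP-D3(BJ)/def2-SVP taken as it is lies nearer than the sum. This step belongs to the 53 steps counted.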